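`Clc1ccc(/[CH:1]=[CH:8]/[CH2:9][O:3][CH:7]=[CH2:4])cc1`

Six atoms make up the ring in which the bonds change: C1, C8, C9, O3, C7 and C4, and at the transition state they form a chair. As a synthetic chemist, I start by finding all six in a row along the chain of the starting ether, `[CH2:4]=[CH:7][O:3][CH2:9]/[CH:8]=[CH:1]/c1ccc(Cl)cc1`. C1 and C8 are the two carbons of a trans double bond. C9 is a methylene group attached to C8, and O3 is the ether oxygen on C9. C7 and C4 belong to the vinyl group on that oxygen, with C7 bonded to O3 and C4 as the methylene end.

C1 carries the one substituent on these six atoms: a benzene ring with a chlorine para to the point of attachment. C1 and C8 each have one hydrogen, C7 has one, and C9 and C4 have two each.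

The whole change happens in one step. C4-C1 forms, joining the two ends of the chain, and O3-C9 breaks, opening the ether. C7-O3 rises to a double bond and C9-C8 rises to a double bond, while C4-C7 drops to a single bond and C8-C1 drops to a single bond.

What comes out is the open-chain aldehyde `[CH2:9]=[CH:8][C@@H:1]([CH2:4][CH:7]=[O:3])c1ccc(Cl)cc1`. O3 is now the aldehyde oxygen on C7, which still has its hydrogen. C4 is a methylene group linking C7 to C1. C1 has become a stereocentre, drawn as one mirror form, and it holds four different groups: the chlorinated benzene ring, its hydrogen, the C4 arm leading to the aldehyde, and a new vinyl group made of C8 and C9, with C9 as the methylene end. The chlorine stays para on the benzene ring.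

For this reaction's class there is a card, counted over 55 reactions that we computed ourselves; as drawn, each is a Claisen-type [3,3]-sigmatropic rearrangement of an allyl vinyl or allyl aryl ether, sulfide or amine, and each has a path that joins its two ends; all of them are computed here along the path that passes through a chair-shaped saddle point, start from a 6-substituted allyl vinyl ether, and vary in the (E) group on the end carbon of the allyl part. Energies are electronic energies at ωB97M-V/def2-TZVP//B3LYP-D3(BJ)/def2-SVP in the gas phase; a barrier counts from the minimum at the reactant end of the path. From 31.0 kcal/mol to 32.4 kcal/mol run the middle eight tenths of the card's barriers; the median of all is 31.7 kcal/mol. With each member left out in turn, the median of the others misses its barrier by 0.4 kcal/mol on the mean and comes within two kcal/mol for 100% of them. This reaction's own estimate, made without it, is 31.7 kcal/mol. Its calculated barrier is 31.8 kcal/mol. Against the card's middle eight tenths this barrier lies inside the span. The estimate is 0.1 kcal/mol too low; this miss is smaller than the card's mean error, 0.4 kcal/mol. At the saddle point, for C4-C1 the card's middle eight tenths run from 2.33 Å to 2.39 Å, the card's estimate is 2.37 Å, the calculated length 2.38 Å; for O3-C9 the card's middle eight tenths run from 1.92 Å to 2.02 Å, the card's estimate is 1.97 Å, the calculated length 2.00 Å. Judged by how far the bond changes have come, the transition state is central.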